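`N#CCS[C:8]([O:4][CH2:9][CH:5]=[CH2:3])=[S:2]`

Let us start with the ring of six atoms in which the bonds change: S2, C8, O4, C9, C5 and C3, all in `N#CCS[C:8]([O:4][CH2:9][CH:5]=[CH2:3])=[S:2]>>N#CCS[C:8](=[O:4])[S:2][CH2:3][CH:5]=[CH2:9]`. We read the left side on the board. C8 has a double bond to S2 and a single bond to O4. O4 holds the allyl chain through C9, and that chain ends in the double bond between C5 and C3. The remaining substituent on C8 is a sulfur bearing the cyanomethyl group, and it stands outside the ring. The step drawn here, read from left to right, is a concerted [3,3] rearrangement of an O-allylic thiono compound to the S-allylic thiolo compound. Reading across to the right side, S2-C3 forms and O4-C9 breaks. C8-O4 rises to a double bond and S2-C8 drops to a single bond. Along the chain, C9-C5 rises to a double bond and C5-C3 drops to a single bond. The calculation has the six atoms of the ring in a chair at the saddle point.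

How high does that saddle point lie? And when we say "the barrier", which number do we mean? We need one convention on the board: energies are given in electronic energy at ωB97M-V/def2-TZVP//B3LYP-D3(BJ)/def2-SVP in the gas phase, unless something else is named, and a barrier is counted from the reactant at its lowest located minimum. From `C=CCOC(=S)SCC#N`, the path to the saddle point carries a 27.1 kcal/mol barrier above the reactant at its lowest located minimum, in electronic energy at ωB97M-V/def2-TZVP//B3LYP-D3(BJ)/def2-SVP in the gas phase.

How does that number respond when we keep every geometry as it stands and change only the level? On the geometries optimised at B3LYP-D3(BJ)/def2-SVP, the saddle point's and those of the minima on both sides, the barrier in electronic energy above the reactant at its lowest located minimum in the gas phase comes to 22.3 kcal/mol at B3LYP-D3(BJ)/def2-SVP, 26.8 kcal/mol at M06-2X/6-311+G(d,p), 25.6 kcal/mol at PBE0-D3(BJ)/def2-SVP and 27.1 kcal/mol at ωB97M-V/def2-TZVP. Now we take the level that produced the geometries as our reference. Against that reference, in electronic energy in the gas phase, the change from B3LYP-D3(BJ)/def2-SVP to M06-2X/6-311+G(d,p)//B3LYP-D3(BJ)/def2-SVP raises the barrier, counted from the reactant at its lowest located minimum, by 4.5 kcal/mol. Likewise, in electronic energy in the gas phase, the change from B3LYP-D3(BJ)/def2-SVP to PBE0-D3(BJ)/def2-SVP//B3LYP-D3(BJ)/def2-SVP raises the barrier, counted from the reactant at its lowest located minimum, by 3.3 kcal/mol.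

Where does the step lead? We arrive at `C=CCSC(=O)SCC#N`. The step shows a reaction energy of -12.3 kcal/mol between the minima at the two ends of the path, in electronic energy at ωB97M-V/def2-TZVP//B3LYP-D3(BJ)/def2-SVP in the gas phase. We also note a reaction energy of -10.9 kcal/mol between the minima at the two ends of the path, in electronic energy at B3LYP-D3(BJ)/def2-SVP in the gas phase.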